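Question: for the step `CC[C:1](=[O:8])/[CH:5]=[C:6](/C)[O:4][C:7](=O)c1ccncc1>>CC/[C:1]([O:8][C:7](=O)c1ccncc1)=[CH:5]/[C:6](C)=[O:4]`, what barrier and what reaction energy does each level of theory give for the same saddle point?

Answer: O8-C7 has to form and O4-C7 has to break. As drawn, from left to right, this step is a 1,5-shift of an acyl group between the two oxygens of an enol ester of a 1,3-dicarbonyl compound. C7 is the carbonyl carbon of the ester group and carries the pyridine ring; it starts on O4, which sits on C6, and ends on O8, which sits on C1. The chain between the two oxygens changes its bonds in the same step: C1-C5 rises to a double bond and C6-O4 rises to a double bond, while O8-C1 drops to a single bond and C5-C6 drops to a single bond. The ethyl group stays on C1 and the methyl group stays on C6, so the two sides are isomers.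

The saddle point and the minima on both sides were optimised at B3LYP-D3(BJ)/def2-SVP. Every other level here is a single point on those geometries. At each level two questions are open: how high is the barrier, and how far apart in energy are the two sides?

Energies are given in electronic energy at B3LYP-D3(BJ)/def2-SVP in the gas phase, unless something else is named, and a barrier is counted from the reactant at its lowest located minimum. The passage of C7 from O4 to O8 has a barrier in electronic energy above the reactant at its lowest located minimum at B3LYP-D3(BJ)/def2-SVP in the gas phase that comes to 14.5 kcal/mol. Between the two sides the calculation finds a 0.5 kcal/mol reaction energy in electronic energy between the separate, relaxed molecules of the two sides at B3LYP-D3(BJ)/def2-SVP in the gas phase.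

What do the same structures give in the first single point? The step has a barrier in electronic energy above the reactant at its lowest located minimum at M06-2X/6-311+G(d,p)//B3LYP-D3(BJ)/def2-SVP in the gas phase that comes to 17.3 kcal/mol. For the two sides, this single point gives a 0.4 kcal/mol reaction energy in electronic energy between the separate, relaxed molecules of the two sides at M06-2X/6-311+G(d,p)//B3LYP-D3(BJ)/def2-SVP in the gas phase. In electronic energy in the gas phase, the change from B3LYP-D3(BJ)/def2-SVP to M06-2X/6-311+G(d,p)//B3LYP-D3(BJ)/def2-SVP raises the barrier, counted from the reactant at its lowest located minimum, by 2.8 kcal/mol.

The same two questions go next to the second single point, again on those structures. Here the step has a barrier in electronic energy above the reactant at its lowest located minimum at ωB97X-D/6-311+G(d,p)//B3LYP-D3(BJ)/def2-SVP in the gas phase that comes to 15.6 kcal/mol. The two sides show a 0.3 kcal/mol reaction energy in electronic energy between the separate, relaxed molecules of the two sides at ωB97X-D/6-311+G(d,p)//B3LYP-D3(BJ)/def2-SVP in the gas phase. In electronic energy in the gas phase, the change from B3LYP-D3(BJ)/def2-SVP to ωB97X-D/6-311+G(d,p)//B3LYP-D3(BJ)/def2-SVP raises the barrier, counted from the reactant at its lowest located minimum, by 1.1 kcal/mol.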